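`[CH2:6]=[N+:8]=[N-:5].C[C:1](C)=[N:4]C(F)(F)F`

Look first at the ring of five atoms in which the bonds change: C6, N8, N5, N4 and C1. Keep the whole reaction in front of you: `[CH2:6]=[N+:8]=[N-:5].C[C:1](C)=[N:4]C(F)(F)F>>C[C:1]1(C)[CH2:6][N:8]=[N:5][N:4]1C(F)(F)F`. The step drawn here, read from left to right, is a 1,3-dipolar cycloaddition of a diazo compound to an imine.

Take the left side one molecule at a time. In `[CH2:6]=[N+:8]=[N-:5]` the methylene carbon C6 is double-bonded to N8, the central nitrogen with the positive formal charge, and N8 is double-bonded to N5, the terminal nitrogen with the negative formal charge. In `C[C:1](C)=[N:4]C(F)(F)F` C1 carries two methyl groups and a double bond to N4, and N4 carries the trifluoromethyl group. Now read the right side, `C[C:1]1(C)[CH2:6][N:8]=[N:5][N:4]1C(F)(F)F`. You find the ring there: C1 is bonded to C6, C6 to N8, N8 to N5, N5 to N4, and N4 to C1. The two methyl groups stay on C1, and the trifluoromethyl group stays on N4. Two bonds form, C6-C1 and N5-N4. C1-N4 drops to a single bond, and so does C6-N8. In the drawn ring, N8 and N5 share a double bond, and no atom carries a formal charge.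

Now follow the atoms along the path, from the reactant end to the product end. Energies are given in electronic energy at B3LYP-D3(BJ)/def2-SVP in the gas phase, unless something else is named, and a barrier is counted from the complex of the two partners. The bond orders are of Wiberg's kind, in the IAO basis.

At your first stop, watch C6-C1 and N5-N4. 24% into the stretch of the path in which the bonds change, the electronic energy at B3LYP-D3(BJ)/def2-SVP in the gas phase stands at 15.5 kcal/mol above the complex of the two partners; C6-C1 is 2.18 Å long (bond order 0.29), N5-N4 is 2.49 Å long (0.11).

Now turn to the saddle point of the path. Where does the transition state lie? The transition state lies at 35% of the stretch of the path in which the bonds change. How high does it stand? The calculation gives a barrier of 17.8 kcal/mol in electronic energy above the complex of the two partners at B3LYP-D3(BJ)/def2-SVP in the gas phase. Beside it stands a barrier of 18.1 kcal/mol in electronic energy above the complex of the two partners at ωB97M-V/def2-TZVP//B3LYP-D3(BJ)/def2-SVP in the gas phase.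

You have two new bonds to keep apart, C6-C1 and N5-N4. Do they change together or one after the other? Along the path C6-C1 changes before N5-N4. The path has a single stage. Where along the stretch is each of them half changed? C6-C1 is half changed at 34% of the stretch of the path in which the bonds change, and N5-N4 is half changed at 64% of that stretch. At the transition state, which of the two has come further? At the transition state, N5-N4 is less advanced than C6-C1. And how far have the two come by bond order at that point? The two forming bonds have made 36% of their change in bond order at the transition state, on average: by that measure (under 40% early, over 60% late) it is early; where it lies on the way, in per cent of the stretch, is another measure.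

Now turn to C6-C1 and N5-N4 once more. 97% into the stretch of the path in which the bonds change, the electronic energy at B3LYP-D3(BJ)/def2-SVP in the gas phase stands at 6.3 kcal/mol below the complex of the two partners; C6-C1 is 1.54 Å long (bond order 0.97), N5-N4 is 1.51 Å long (0.94). The point at 97% of that stretch is not the path's end: its energy stands 9.7 kcal/mol above the minimum at the product end of the path. The step as drawn carries a reaction energy of -16.0 kcal/mol in electronic energy between the minima at the two ends of the path at B3LYP-D3(BJ)/def2-SVP in the gas phase.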